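Start with what you can read off the structures as drawn, the groups on and next to the reacting atoms: `CC(=O)O[C:5]([CH:2]=[CH2:6])=[CH2:4].N#C[C:9]#[C:3]C#N>>CC(=O)O[C:5]1=[CH:2][CH2:6][C:9](C#N)=[C:3](C#N)[CH2:4]1`. The step drawn here, read from left to right, is a Diels-Alder reaction with an alkyne as the dienophile.

What sits on the diene? In `[CH2:6]=[CH:2][C:5](=[CH2:4])OC(C)=O` the carbon chain runs C4, C5, C2, C6, with double bonds at C5-C4 and C2-C6 and a single bond at C2-C5 between them. C4 and C6 are the two methylene ends, each carrying two hydrogens. C2 carries one hydrogen. C5 carries the acetoxy group, attached through its oxygen, and this is the one substituent on the chain. C4 stands directly next to that group's carbon, C5, while C2 lies between C5 and C6.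

And the alkyne? In `N#C[C:9]#[C:3]C#N` C9 and C3 are joined by a triple bond, and each of them carries one cyano group. Neither carries a hydrogen.

Which bonds change? Two new bonds form. C6-C9 forms between one methylene end and one alkyne carbon. C4-C3 forms between the other methylene end and the other alkyne carbon. Within the diene, C2-C5 rises to a double bond, while C6-C2 drops to a single bond and C5-C4 drops to a single bond. In the alkyne, C9-C3 drops to a double bond.

What is new in `CC(=O)O[C:5]1=[CH:2][CH2:6][C:9](C#N)=[C:3](C#N)[CH2:4]1`? It has a ring of six carbons with two ring double bonds. C5 bears the acetoxy group on the double bond to C2, C9 and C3 each bear a cyano group on the other double bond, and C4 and C6 are ring methylene carbons.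

Counted from the separated molecules: electronic energies, gas phase, geometries from B3LYP-D3(BJ)/def2-SVP throughout. At B3LYP/def2-SVP this step's barrier is 20.5 kcal/mol, at B3LYP-D3(BJ)/def2-SVP 11.0 kcal/mol: a move by -9.5 kcal/mol. In its class, 78 steps computed alike, the same change comes to -8.5 kcal/mol in the median and to between -9.8 kcal/mol and -7.3 kcal/mol in eight of ten: this step lies inside that span. What to allow for on a next step of this class computed alike: 1.3 kcal/mol around the barrier at B3LYP/def2-SVP with the class's median added, as in eight of ten or more of these steps. On this step itself 20.5 kcal/mol with the median added gives 12.0 kcal/mol, 1.0 kcal/mol from the 11.0 kcal/mol at B3LYP-D3(BJ)/def2-SVP: within that allowance.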